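`CC(=O)N(C)[C:6]1=[C:4](C)[CH2:1]O[CH2:8]1>>CC(=O)N(C)[c:6]1[c:4](C)[cH:1]o[cH:8]1.[H][H]`

`COC(=O)c1ccc([C:6]2=[C:4](C)[CH2:1]O[CH2:8]2)cc1>>COC(=O)c1ccc(-[c:6]2[c:4](C)[cH:1]o[cH:8]2)cc1.[H][H]`

Each of the two reactions drawn here, read from left to right, is a loss of dihydrogen from a five-membered ring (a 1,4-elimination across the ring).

Same in both: a five-membered ring of four carbons and one oxygen. Going round it: C1, C4, C6, C8, then the ring oxygen, which bridges C8 back to C1. C1 and C8 are the two methylene carbons flanking that oxygen. C4 and C6 are joined by the ring's double bond, and C4 carries a methyl group.

The bond changes are also the same in both. H1-C1 breaks, C8-H8 breaks, and H1-H8 forms. Inside the ring, C4-C6 drops to a single bond. C1-C4 rises to a double bond, and so does C6-C8.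

The one thing changed is the group on C6. In the acetyl(methyl)amino member, C6 is bonded to a nitrogen that bears a methyl and an acetyl group. In the 4-(methoxycarbonyl)phenyl member, C6 is bonded to a benzene ring with a methyl ester at the position opposite that link. Where this group sits: C6 has no bond that forms or breaks, but it is directly next to C8, which gives up H8, and one atom further along from C1, with C4 in between.

Products: each member gives a furan with the methyl on C4 and its own group on C6, plus dihydrogen.

The energies at both levels rest on the geometries optimised at B3LYP-D3(BJ)/def2-SVP; the two barriers have one kind of zero: the reactant at its lowest located minimum; the numbers compared are electronic energies in the gas phase; no lower barrier is named where the two lie within 1.0 kcal/mol.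

At M06-2X/def2-TZVP, the acetyl(methyl)amino member has a barrier of 56.8 kcal/mol and the 4-(methoxycarbonyl)phenyl member one of 55.6 kcal/mol: the two lie 1.2 kcal/mol apart, and the 4-(methoxycarbonyl)phenyl member has the lower barrier.

For the acetyl(methyl)amino member the barrier at ωB97M-V/def2-TZVP is 55.1 kcal/mol, for the 4-(methoxycarbonyl)phenyl member it is 54.0 kcal/mol; between the two lies a gap of 1.1 kcal/mol, the 4-(methoxycarbonyl)phenyl member being the lower.

The acetyl(methyl)amino member's barrier moves by -1.7 kcal/mol from M06-2X/def2-TZVP to ωB97M-V/def2-TZVP, the 4-(methoxycarbonyl)phenyl member's by -1.6 kcal/mol; taken as the 4-(methoxycarbonyl)phenyl member's barrier less the acetyl(methyl)amino member's, the gap is -1.2 kcal/mol at M06-2X/def2-TZVP and -1.1 kcal/mol at ωB97M-V/def2-TZVP, a move of 0.1 kcal/mol.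

Taking the counted pairs of the class together, 213 pairs of 178 reactions, the median size of a barrier's move is 1.1 kcal/mol, that of a gap's move 0.1 kcal/mol; 0.2 kcal/mol or less holds for eight of ten gaps; counted over the 75 pairs whose gap is called at M06-2X/def2-TZVP: the same order at ωB97M-V/def2-TZVP in 65, the other order in none, too close to call in 10; this pair is among those counted.

If a further pair of this class is in question, take the gap at M06-2X/def2-TZVP as the estimate of the gap at ωB97M-V/def2-TZVP, usually to within 0.2 kcal/mol; against a gap's 0.1 kcal/mol, a barrier's own median move is 1.1 kcal/mol: twice as much or more; these numbers are on the change of level alone, not on how true either level is.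

This pair's own move of the gap, 0.1 kcal/mol, lies within the 0.2 kcal/mol of eight in ten; and the order stands: the lower barrier is the 4-(methoxycarbonyl)phenyl member's at M06-2X/def2-TZVP and at ωB97M-V/def2-TZVP.

How often such an estimate holds was counted on some computed cases of the class; for further cases it may hold less often.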